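How high is the climb when a carbonyl carbon takes over the carbon skeleton of an amine in a single step, and in what sequence do the bonds change?

Let us begin with the drawing and see what stands where. The step as drawn is `O[CH:4]=[O:2].C[CH:5](C)[CH2:6][NH2:9]>>C[CH:5](C)[CH:4](O)[OH:2].[NH:9]=[CH2:6]`. On the left, C4 is the carbon of the acid: it carries a hydroxyl group and a hydrogen, and it has a double bond to O2. In the amine, C5 carries two methyl groups and a hydrogen, and it is joined to C6, a methylene group. C6 bears N9, and N9 carries H9 among its hydrogens.

Now compare the two sides of the arrow. Two bonds form, C5-C4 and H9-O2. Two bonds break, C5-C6 and N9-H9. C6-N9 rises to a double bond, and C4-O2 drops to a single bond. On the right stand two molecules: `C[CH:5](C)[CH:4](O)[OH:2]`, in which C4 carries two hydroxyl groups and is joined to C5, and `[CH2:6]=[NH:9]`, which holds C6 and N9. At the transition state the reacting atoms form a ring of six atoms: C4, O2, H9, N9, C6 and C5.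

What might one expect from these structures alone? The forecaster reasoned that C5 would have nothing to stabilise carbanion-like character as C5-C6 lengthened. It thought that the hydroxyl group would make C4 a poor electrophile. The forecaster concluded that nothing in either partner would lower the cost of breaking that carbon-carbon bond, and it guessed a value for the barrier from that. The forecaster inferred that such a barrier would mean a late transition state. It expected N9-H9 to change before C5-C4, since a light hydrogen should move easily. It pictured the heavy atoms lagging behind the hydrogen, and it concluded that the path would run in two stages through a single transition state.

With those expectations in mind, let us walk along the path from the reactant end. First the terms of the account. The level is B3LYP-D3(BJ)/def2-SVP in the gas phase and the energies are given in electronic energy, unless something else is named; a barrier is counted from the complex of the two partners. By bond order is meant the Wiberg bond order in the IAO basis.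

The point to study is the saddle point. Look around the ring there at the two bonds that are forming and the two that are breaking, and read each length with its bond order. 57% into the stretch of the path in which the bonds change, the electronic energy at B3LYP-D3(BJ)/def2-SVP in the gas phase stands at 89.1 kcal/mol above the complex of the two partners; C5-C4 is 2.11 Å long (bond order 0.47), H9-O2 is 1.52 Å long (0.19), C5-C6 is 2.42 Å long (0.29), N9-H9 is 1.08 Å long (0.70). Where does this point lie in the stretch where the bonds change? The transition state lies at 57% of the stretch of the path in which the bonds change. The blind forecast that the transition state would be late does not hold: judged by how far the bond changes have come, the transition state is central.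

Next, set the bonds side by side at that same saddle point. C5-C6 is further along than C5-C4 at the transition state. At the transition state, N9-H9 is less advanced than C5-C4, and at the transition state, N9-H9 and H9-O2 are about equally far along.

How high is this saddle point? The climb to it comes to an 89.1 kcal/mol barrier in electronic energy above the complex of the two partners at B3LYP-D3(BJ)/def2-SVP in the gas phase. Beside that figure stands a 94.1 kcal/mol barrier in electronic energy above the complex of the two partners at ωB97M-V/def2-TZVP//B3LYP-D3(BJ)/def2-SVP in the gas phase. On the height itself, the blind forecast of 68.0 kcal/mol for the barrier in electronic energy above the complex of the two partners at B3LYP-D3(BJ)/def2-SVP in the gas phase came out 21.1 kcal/mol too low.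

Now the question of sequence. Do the bonds change all at once or one after the other? Along the path C5-C6 changes before N9-H9, and along the path N9-H9 and H9-O2 change together. C5-C6 is half changed at 44% of the stretch of the path in which the bonds change, and N9-H9 is half changed at 68% of that stretch. So the forecaster's picture of the heavy atoms lagging behind the hydrogen does not hold for C5-C6. For the pair N9-H9 and C5-C4, the blind forecast that N9-H9 would change before C5-C4 along the path is one that the numbers lean against: they put C5-C4 ahead at the transition state, though not by enough on every measure for a firm call. The forecast that the path would run in two stages does not hold: along the path the bonds change in one stage.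

Now go on past the saddle point, to a point near the close of the stretch. Watch three distances there: the one from H9 to O2, the one from H9 to N9, and the one between C5 and C6. 99% into the stretch of the path in which the bonds change, the electronic energy at B3LYP-D3(BJ)/def2-SVP in the gas phase stands at 48.3 kcal/mol above the complex of the two partners; C5-C4 is 1.62 Å long (bond order 0.93), H9-O2 is 1.00 Å long (0.70), C5-C6 is 2.69 Å long (0.02), N9-H9 is 1.60 Å long (0.18). At 99% of that stretch the path is not yet at its end: the energy there lies 19.8 kcal/mol above the minimum at the product end of the path. The calculation gives a reaction energy of 28.5 kcal/mol in electronic energy between the minima at the two ends of the path at B3LYP-D3(BJ)/def2-SVP in the gas phase.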